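How does this bridged molecule give up carbon dioxide, and how high is the barrier on the way?

Begin with the bonds in the reaction as drawn, `CS[C:8]1=[C:6](C)[C@:2]2(F)[C:10](=O)[O:5][C@H:11]1[CH:7]=[CH:9]2>>O=[C:10]=[O:5].CS[c:8]1[cH:11][cH:7][cH:9][c:2](F)[c:6]1C`: C2-C10 breaks and C11-O5 breaks. No bond forms between atoms that were apart. As drawn, from left to right, this step is a retro-Diels-Alder loss of carbon dioxide from the bicyclic adduct of a 2-pyrone and an alkyne.

Now read the reactant atom by atom. C2 and C11 are the two bridgeheads, and three bridges of two atoms each run between them. One bridge is C6 and C8, joined by a double bond; C6 bears a methyl group and C8 a methylthio group. The second is C9 and C7, also joined by a double bond, and each of these carbons carries one hydrogen. The third is C10 and O5: C10 is the carbonyl carbon, and O5 is the ring oxygen that links it to C11. C2 bears the fluorine, and C11 bears a hydrogen.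

Cut the two bonds and the third bridge leaves with its carbonyl oxygen as `O=[C:10]=[O:5]`, where O5-C10 rises to a double bond. The carbons C2, C6, C8, C11, C7 and C9 stay joined in that sequence and make up the ring of `CS[c:8]1[cH:11][cH:7][cH:9][c:2](F)[c:6]1C`, with the fluorine on C2, the methyl group on C6 and the methylthio group on C8.

Now to the path itself. What follows is electronic energy at B3LYP-D3(BJ)/def2-SVP in the gas phase wherever nothing else is named, with each barrier counted from the minimum at the reactant end of the path. The bond orders are of Wiberg's kind, in the IAO basis. The path runs in one stage.

Look at C2-C10 and C11-O5 along it: 27% into the stretch of the path in which the bonds change, the electronic energy at B3LYP-D3(BJ)/def2-SVP in the gas phase stands at 12.7 kcal/mol above the minimum at the reactant end of the path; C2-C10 is 1.70 Å long (bond order 0.70), C11-O5 is 1.84 Å long (0.57).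

Where does the transition state lie on that stretch? The transition state comes at 35% of the stretch of the path in which the bonds change.

How high does it stand? The calculation gives a 13.7 kcal/mol barrier in electronic energy above the minimum at the reactant end of the path at B3LYP-D3(BJ)/def2-SVP in the gas phase. Beside it stands an 18.5 kcal/mol barrier in electronic energy above the minimum at the reactant end of the path at ωB97M-V/def2-TZVP//B3LYP-D3(BJ)/def2-SVP in the gas phase.

How far have the bond changes come at that point? Judged by how far the bond changes have come at the transition state, 39% on average (under 40% early, over 60% late), the transition state is early; the per cent of the stretch says where it lies on the way, which is another measure.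

Return to C2-C10 and C11-O5 once more: 94% into the stretch of the path in which the bonds change, the electronic energy at B3LYP-D3(BJ)/def2-SVP in the gas phase stands at 22.6 kcal/mol below the minimum at the reactant end of the path; C2-C10 is 2.34 Å long (bond order 0.08), C11-O5 is 2.33 Å long (0.03).

At 94% of that stretch the path is not yet at its end: the energy there lies 33.5 kcal/mol above the minimum at the product end of the path. For the whole step the calculation finds a reaction energy of -56.1 kcal/mol in electronic energy between the minima at the two ends of the path at B3LYP-D3(BJ)/def2-SVP in the gas phase.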